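Let us begin with what the forecaster has in front of it: the drawing `Cl[C:3]#[N+:1][O-:5].COC(=O)[C:2]#[C:8]c1ccccc1>>COC(=O)[c:2]1[c:3](Cl)[n:1][o:5][c:8]1-c1ccccc1`, the list of bonds that change, the level, the medium and the question asked. It has no number from the calculation, neither an energy nor a length nor a bond order. So we stand where it stands and read the drawing slowly.

The step drawn here, read from left to right, is a 1,3-dipolar cycloaddition of a nitrile oxide to an alkyne.

Partner A is `[O-:5][N+:1]#[C:3]Cl`, which bears N1, C3 and O5, and partner B is `COC(=O)[C:2]#[C:8]c1ccccc1`, which bears C2 and C8.

We write the two partners side by side on the board and mark their ends. In partner A, chlorine sits on C3, C3 is triple-bonded to N1, and N1 is bonded to O5. The drawing puts a positive formal charge on N1 and a negative one on O5. In partner B, the triple bond joins C2 and C8, the ester group stands on C2 and the phenyl ring stands on C8. Two new bonds form, C3-C2 and O5-C8, so a five-membered ring closes from C2, C3, N1, O5 and C8. The chlorine stays on C3, the ester group on C2 and the phenyl ring on C8.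

Now we follow the forecaster from those drawings. The forecaster reasoned that the ester should pull electron density out of the triple bond and, mistakenly, that this should make C2 the more electrophilic end; the ester in fact makes the far carbon, C8, the more electrophilic one. The forecaster also mistook C3, despite the chlorine, for the more nucleophilic end of the dipole, which in a nitrile oxide is the oxygen, and on those premises it thought that C3 should reach for C2 first. O5 should lag in its bond to the phenyl-bearing C8, so the forecaster expected C3-C2 to stand clearly shorter than O5-C8 at the transition state. The forecaster assumed that the chlorine and the ester should both lower the frontier orbital energies; it reasoned that a small orbital gap should hold the barrier down. The forecaster argued that closing the ring should be strongly exothermic, and that the transition state should therefore come early.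

With all of that on the board, we turn to the calculation and take the saddle point to begin with. The optimised structure has a single imaginary frequency of 355i cm-1. The path runs in one stage. We look next at what moves in that mode. C3-C2 makes up 71% of the stretching of the two forming bonds in the imaginary mode, and O5-C8 makes up 29% of the stretching of the two forming bonds in the imaginary mode.

Now we put a ruler to the saddle point. There we find C3-C2 measuring 2.29 Å at the transition state. The forecast of 2.20 Å for C3-C2 was 0.09 Å too short, which counts as a hit. At the oxygen end we find O5-C8 measuring 2.42 Å. The forecast of 2.45 Å for O5-C8 was 0.03 Å too long, which counts as a hit. For scale, the product end of the path has C3-C2 measuring 1.44 Å at the product end of the path and O5-C8 measuring 1.35 Å.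

How far have the bonds come? The bond orders are of Wiberg's kind, in the IAO basis and the charges are IAO charges, at B3LYP-D3(BJ)/def2-SVP. The saddle point carries a bond order of 0.21 for C3-C2 at the transition state and a bond order of 0.16 for O5-C8. On average the two forming bonds stand at 16% of their change in bond order. The blind forecast that the transition state would be early holds: the saddle point is early.

Now the height of the climb. The level is ωB97M-V/def2-TZVP//B3LYP-D3(BJ)/def2-SVP in the gas phase and the energies are given in electronic energy, unless something else is named; a barrier is counted from the complex of the two partners. The bill for partner A is 11.7 kcal/mol of electronic energy to distort partner A into its transition-state shape at B3LYP-D3(BJ)/def2-SVP in the gas phase. For partner B the bill is 6.3 kcal/mol of electronic energy to distort partner B into its transition-state shape at B3LYP-D3(BJ)/def2-SVP in the gas phase. Against these stands an electronic interaction energy of -13.2 kcal/mol between the two distorted partners at the transition state at B3LYP-D3(BJ)/def2-SVP in the gas phase. For the climb itself, the calculation gives a barrier in electronic energy above the complex of the two partners at ωB97M-V/def2-TZVP//B3LYP-D3(BJ)/def2-SVP in the gas phase that comes to 14.8 kcal/mol. The blind forecast of 12.5 kcal/mol for the barrier in electronic energy above the complex of the two partners at ωB97M-V/def2-TZVP//B3LYP-D3(BJ)/def2-SVP in the gas phase was 2.3 kcal/mol too low.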